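How close can a forecast made from the drawn structures alone come to the calculation for this step?

Let us begin with what the forecaster could see, and what it could not. It had the two structures, the list of bonds that change, the level and the medium, and it saw no number from the calculation. Stand in the same place for a moment and look at the step as drawn: `C[c:5]1[n:11][n:4][cH:2][n:3][n:7]1.CN(C)C(=O)[C:10](C)=[CH2:9]>>CN(C)C(=O)[C@@:10]1(C)[C@@H:2]2[N:4]=[N:11][C@@:5](C)([N:7]=[N:3]2)[CH2:9]1`. The step drawn here, read from left to right, is a Diels-Alder reaction of an azine with an alkene. Partner A is `C[c:5]1[n:11][n:4][cH:2][n:3][n:7]1`, which bears C2, N3, N4, C5, N7 and N11, and partner B is `[CH2:9]=[C:10](C)C(=O)N(C)C`, which bears C9 and C10.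

Read the drawing slowly. Partner A is a six-membered ring of four nitrogens and two carbons. C5 carries a methyl group and C2 carries a hydrogen. In partner B, C9 is the terminal methylene, and C10 carries a methyl group and the dimethylamide group. Two bonds form, C5-C9 and C2-C10. C9-C10 drops to a single bond. C5-N7, N3-C2, C5-N11 and N4-C2 each drop to a single bond as well, while N7-N3 and N11-N4 each rise to a double bond.

Here is the forecaster's line of thought. It reasoned that the new bond at C10 would create a quaternary carbon beside a methyl and an amide. It expected C5-C9 to be the shorter forming bond at the transition state, with C2-C10 noticeably longer. The forecaster assumed that neither partner would carry a strong push or pull. The difference between the two lengths should then stay moderate. For the barrier, the forecaster judged the alkene only mildly activated. It mistook the terminal methylene for the nucleophilic end of the alkene, though the amide carbonyl makes that carbon the electrophilic end, and it reasoned that C2 would be the electrophilic end of the ring. On those premises, the pairing should be somewhat mismatched, and it should push the barrier up. The forecaster inferred a figure for the free-energy barrier from these points. The forecaster pictured the bonds as partly formed at the transition state. It reasoned that the ring nitrogens would have begun to localize their double bonds, and it concluded that the transition state would be central.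

Now the calculation. The saddle point carries a single imaginary frequency of 501i cm-1, and the path runs in one stage. C5-C9 makes up 63% of the stretching of the two forming bonds in the imaginary mode, and C2-C10 makes up 37% of the stretching of the two forming bonds in the imaginary mode.

Take the bond at the methylene end, where the optimised structure has C5-C9 measuring 2.04 Å at the transition state. The forecast of 2.22 Å for C5-C9 is 0.18 Å longer than the calculated value. Move to the carbon with the amide group, where the saddle point shows C2-C10 measuring 2.19 Å. The forecast of 2.50 Å for C2-C10 is 0.31 Å longer than the calculated value. For scale, the path closes with C5-C9 measuring 1.56 Å at the product end of the path and C2-C10 measuring 1.57 Å.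

How far have the bonds come at the saddle point? By bond order is meant the Wiberg bond order in the IAO basis, by charge the IAO charge, at B3LYP-D3(BJ)/def2-SVP. The forming pair stands at a C5-C9 bond order of 0.44 at the transition state and a C2-C10 bond order of 0.35. Elsewhere the structure shows an N7-N3 bond order of 1.63, an N11-N4 bond order of 1.61 and a C9-C10 bond order of 1.42. C5-C9 has covered 47% of the way to its product bond order, and C2-C10 has covered 38% of the way to its product bond order. The two forming bonds have made 42% of their change in bond order on average, and the pair shows a synchronicity of 0.90 at the transition state. The blind forecast that the transition state would be central holds: the transition state is central.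

The remaining question is one of cost. Unless something else is named, an energy here is a free energy (low modes after Grimme, 1 atm) at ωB97M-V/def2-TZVP on geometries from B3LYP-D3(BJ)/def2-SVP in the gas phase, and a barrier is counted from the complex of the two partners. Across the two partners, the gap from the HOMO of partner A to the LUMO of partner B at B3LYP-D3(BJ)/def2-SVP, 6.0 eV, is larger than the gap from the HOMO of partner B to the LUMO of partner A at B3LYP-D3(BJ)/def2-SVP, 3.6 eV. Turning to the shape each partner must take, the electronic distortion energy of partner B at B3LYP-D3(BJ)/def2-SVP in the gas phase, 15.5 kcal/mol, is smaller than that of partner A, 22.5 kcal/mol. Over the whole step the calculation arrives at a reaction energy of -8.3 kcal/mol in free energy (low modes after Grimme, 1 atm) between the minima at the two ends of the path at ωB97M-V/def2-TZVP//B3LYP-D3(BJ)/def2-SVP in the gas phase.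

Now the height of the climb itself. With the saddle point and the minima on both sides kept as optimised at B3LYP-D3(BJ)/def2-SVP, the barrier in free energy (low modes after Grimme, 1 atm) above the complex of the two partners in the gas phase comes to 25.5 kcal/mol at B3LYP-D3(BJ)/def2-SVP, 28.9 kcal/mol at B3LYP/6-31G(d), 24.6 kcal/mol at B3LYP-D3(BJ)/6-31G(d), 27.6 kcal/mol at B3LYP-D3(BJ)/def2-TZVP and 26.7 kcal/mol at ωB97M-V/def2-TZVP. The blind forecast of 24.0 kcal/mol for the barrier in free energy (low modes after Grimme, 1 atm) above the complex of the two partners at ωB97M-V/def2-TZVP//B3LYP-D3(BJ)/def2-SVP in the gas phase lies 2.7 kcal/mol under the calculated value.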